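Which bonds have to be made and broken in `[N-:7]=[N+:3]=[O:6].C[C:4]#[C:9]Cc1ccccc1>>C[c:4]1[n:7][n:3][o:6][c:9]1Cc1ccccc1`?

As drawn, from left to right, this step is a 1,3-dipolar cycloaddition of nitrous oxide to an alkyne.

Two bonds form, O6-C9 and N7-C4, and the drawing shows no bond that breaks.

What are the two molecules? Nitrous oxide, `[N-:7]=[N+:3]=[O:6]`, is a chain of three atoms with N3 in the centre, N7 at one end and O6 at the other. N7 bears a negative formal charge and N3 a positive one, and both bonds to N3 are drawn double. The alkyne, `C[C:4]#[C:9]Cc1ccccc1`, has its triple bond between C4 and C9.

What sits at the reacting carbons? C4 carries a methyl group. C9 carries a methylene group, which bears a phenyl group.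

What becomes of the bonds already present? O6-N3 drops to a single bond, and C9-C4 drops to a double bond.

What does the product look like? `C[c:4]1[n:7][n:3][o:6][c:9]1Cc1ccccc1` is a ring of five atoms, running C4, N7, N3, O6, C9 and back to C4, and it carries no formal charges.

As its zero a barrier has the separated molecules; the level is B3LYP-D3(BJ)/def2-SVP throughout, and the kind of energy is electronic; the geometries are those optimised in the gas phase, and a solvent model enters by single-point energies on them. This step's barrier is 23.3 kcal/mol in the gas phase and 24.9 kcal/mol in a conductor-like polarizable continuum model of acetonitrile; the shift with the change of medium is +1.6 kcal/mol. Among the steps counted for the class, 99 in all, the shifts centre on a median of +1.7 kcal/mol, with eight of ten inside +1.3 kcal/mol to +2.3 kcal/mol; this step is one of the counted; it lies within that span. Turning to a further step of this class, the estimate of the barrier in the conductor-like model of acetonitrile is the value in the gas phase plus 1.7 kcal/mol; the margin on that is 0.6 kcal/mol (so far does the span reach from its median); the margin is on the shift alone, not on how true the continuum model is. On the present step 23.3 kcal/mol plus 1.7 kcal/mol comes out at 25.0 kcal/mol, while the conductor-like model of acetonitrile gives 24.9 kcal/mol; the gap, 0.1 kcal/mol, lies inside the margin; with nothing added the gap would be 1.6 kcal/mol.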